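Reading the groups off `N#C[c:5]1[cH:3][cH:1]o[cH:7]1.C1CC1[CH:2]=[O:9]>>N#C[C:5]1=[CH:3][C@H:1]2O[C@@H:7]1[O:9][C@@H:2]2C1CC1`: a cyano group sits on C5, right next to the reacting carbon C7, and a cyclopropyl group sits directly on the reacting carbon C2. The step drawn here, read from left to right, is a hetero-Diels-Alder reaction of a diene with a heterodienophile. On the left, `N#C[c:5]1[cH:3][cH:1]o[cH:7]1` is a furan: a five-membered ring in which the ring oxygen joins C1 and C7, with C3 and C5 making up the carbon stretch between them. Beside it, `[O:9]=[CH:2]C1CC1` is an aldehyde, its carbonyl carbon C2 carrying one hydrogen and the cyclopropyl group, its carbonyl oxygen O9 bonded to C2 alone. On the right stands a single molecule, `N#C[C:5]1=[CH:3][C@H:1]2O[C@@H:7]1[O:9][C@@H:2]2C1CC1`, a bicycle with C1 and C7 as bridgeheads; three bridges span them: the furan oxygen, the pair C3 and C5, and the pair C2 and O9. Two bonds are new: C1-C2 and C7-O9. C2-O9 drops to a single bond. C1-C3 and C5-C7 each drop to a single bond as well, and C3-C5 rises to a double bond. As drawn, C7 now bears two oxygens, the furan oxygen and O9, plus one hydrogen and C5. C1 bears the furan oxygen, one hydrogen, C3 and C2. Each reaction energy is taken between the separate, relaxed molecules of the two sides; one set of geometries, optimised at B3LYP-D3(BJ)/def2-SVP, serves both levels; the energies are electronic, in the gas phase. From B3LYP-D3(BJ)/def2-SVP to B3LYP-D3(BJ)/def2-TZVP this step's reaction energy goes from 8.6 kcal/mol to 13.2 kcal/mol, a shift of +4.6 kcal/mol. In this class, with 648 steps counted, the median shift is +6.6 kcal/mol and eight of ten fall between +4.2 kcal/mol and +7.8 kcal/mol; this step, one of those counted, lies inside that span. As to a further step of the class, add 6.6 kcal/mol to its reaction energy at B3LYP-D3(BJ)/def2-SVP to estimate the one at B3LYP-D3(BJ)/def2-TZVP, usually to within 2.4 kcal/mol, that span's farthest reach from its median; the margin is on the shift between the two levels alone, not on how accurate either level is. Worked on this step, 8.6 kcal/mol plus 6.6 kcal/mol makes 15.2 kcal/mol; at B3LYP-D3(BJ)/def2-TZVP the calculation gives 13.2 kcal/mol; the two values lie 2.0 kcal/mol apart, inside the margin.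

How often such an estimate holds was counted on some computed cases of the class; for further cases it may hold less often.

B3LYP-D3(BJ)/def2-TZVP puts this step's reaction energy too high: on the same geometries ωB97M-V/def2-TZVP gives +4.8 kcal/mol.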